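In `c1ccc(-[n:9]2[n:5][n:6][c:7](-c3ccncc3)[n:3]2)cc1>>c1ccc([N-:9][N+:3]#[C:7]c2ccncc2)cc1.[N:5]#[N:6]`, the bonds that have to be broken are C7-N6 and N9-N5. The step drawn here, read from left to right, is a loss of dinitrogen from a 2-substituted tetrazole to a nitrile imine. No bond has to be made between atoms that start apart. The reactant, `c1ccc(-[n:9]2[n:5][n:6][c:7](-c3ccncc3)[n:3]2)cc1`, has a five-membered ring of four nitrogen atoms and one carbon atom, joined in the sequence N9, N5, N6, C7, N3 and back to N9. N9 carries a phenyl group, and C7 carries a pyridine ring, attached through the ring carbon opposite the pyridine nitrogen. N3, N5 and N6 carry no substituent. Each broken bond is a ring bond, and the two cuts divide the ring into a fragment of two atoms, N5 and N6, and a fragment of three atoms, N9, N3 and C7. The two-atom fragment is dinitrogen, `[N:5]#[N:6]`, in which N5-N6 is drawn as a triple bond with no formal charge. The three-atom fragment is the open chain of the nitrile imine, `[C:7](#[N+:3][N-:9]c1ccccc1)c1ccncc1`, in which N9 bears the phenyl group and is singly bonded to N3. C7-N3 is drawn there as a triple bond, with the pyridine ring on C7. The drawing places a formal positive charge on N3 and a formal negative charge on N9. C7 has three neighbours in the reactant and two in the nitrile imine, and N9 likewise has three and two. Every barrier is taken from the reactant at its lowest located minimum; the level is B3LYP-D3(BJ)/def2-SVP throughout, and the kind of energy is electronic; a solvent model enters by single points alone, on the geometries optimised in the gas phase. This step's barrier is 38.6 kcal/mol in the gas phase and 40.1 kcal/mol in a conductor-like polarizable continuum model of acetonitrile, a shift of +1.5 kcal/mol with the change of medium. Among the steps counted for the class, 274 in all, the median of the shifts is +3.0 kcal/mol, and +1.0 kcal/mol to +3.6 kcal/mol is the span of eight in ten; this step, itself counted, lies within that span. With a further step of the class in view, its barrier in the gas phase plus 3.0 kcal/mol stands for the one in the conductor-like model of acetonitrile; the margin on that is 2.0 kcal/mol, the farthest that the span runs from its median; the margin speaks of the shift alone and leaves open whether the continuum model is right; the margin of this class is larger than half of its median shift (2.0 kcal/mol against 3.0 kcal/mol): in eight of ten counted steps the barrier shifts the same way, by +1.0 kcal/mol at one end and +3.6 kcal/mol at the other. This step's barrier by the rule is 38.6 kcal/mol plus 3.0 kcal/mol, which is 41.6 kcal/mol; the barrier computed in the conductor-like model of acetonitrile is 40.1 kcal/mol, so that 1.5 kcal/mol lies between the two, inside the margin; the barrier in the gas phase, left as it is, lies just as far from the value computed in the conductor-like model of acetonitrile, 1.5 kcal/mol.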